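What barrier does the step `C1CO[B:7]([CH3:2])O1.Fc1c(F)c(F)c([C:5](=[O:1])[OH:9])c(F)c1F>>[CH4:2].Fc1c(F)c(F)c([C:5]([O:1][B:7]2OCCO2)=[O:9])c(F)c1F` have at each level of theory applied to one set of optimised structures, and how far does each value lie from the value at the level of the geometry?

The ring of atoms in which the bonds change holds six atoms at the saddle point: B7, C2, H9, O9, C5 and O1. The structures show where these atoms start. In `[CH3:2][B:7]1OCCO1`, B7 carries the methyl carbon C2 and belongs to a five-membered ring with two oxygens and two carbons. In `[O:1]=[C:5]([OH:9])c1c(F)c(F)c(F)c(F)c1F`, C5 carries the doubly bonded O1 and the hydroxyl oxygen O9, and it stands on a benzene ring with five fluorine atoms. Two bonds form, B7-O1 and C2-H9, and two break, B7-C2 and H9-O9. O9-C5 rises to a double bond and C5-O1 drops to a single bond. The products are `C` and `[O:9]=[C:5]([O:1][B:7]1OCCO1)c1c(F)c(F)c(F)c(F)c1F`, where O1 is bonded to B7. The step drawn here, read from left to right, is a protonolysis of a carbon-boron bond by a carboxylic acid through a six-membered ring.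

The saddle point and the minima on both sides were optimised at B3LYP-D3(BJ)/def2-SVP, and every other level is a single point on those geometries. How high is the barrier at each level, what is the energy between the two sides, and how far does each level stand from the reference? Unless something else is named, an energy here is an electronic energy at B3LYP-D3(BJ)/def2-SVP in the gas phase and a barrier is counted from the separated molecules. The optimisation itself yields a barrier of 23.0 kcal/mol at B3LYP-D3(BJ)/def2-SVP in the gas phase, in electronic energy, above the separated molecules. A change of basis set alone brings a barrier of 29.7 kcal/mol at B3LYP-D3(BJ)/def2-TZVP//B3LYP-D3(BJ)/def2-SVP in the gas phase, in electronic energy, above the separated molecules. Another functional on that basis set, on the same geometries, yields a barrier of 26.7 kcal/mol at M06-2X/def2-TZVP//B3LYP-D3(BJ)/def2-SVP in the gas phase, in electronic energy, above the separated molecules. A third functional on that basis set brings a barrier of 27.2 kcal/mol at ωB97M-V/def2-TZVP//B3LYP-D3(BJ)/def2-SVP in the gas phase, in electronic energy, above the separated molecules.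

Now the two sides of the step. The optimisation yields a reaction energy of -21.7 kcal/mol at B3LYP-D3(BJ)/def2-SVP in the gas phase, in electronic energy, between the separate, relaxed molecules of the two sides. The change of basis set brings a reaction energy of -20.0 kcal/mol at B3LYP-D3(BJ)/def2-TZVP//B3LYP-D3(BJ)/def2-SVP in the gas phase, in electronic energy, between the separate, relaxed molecules of the two sides. The second functional yields a reaction energy of -20.8 kcal/mol at M06-2X/def2-TZVP//B3LYP-D3(BJ)/def2-SVP in the gas phase, in electronic energy, between the separate, relaxed molecules of the two sides. The third functional brings a reaction energy of -19.3 kcal/mol at ωB97M-V/def2-TZVP//B3LYP-D3(BJ)/def2-SVP in the gas phase, in electronic energy, between the separate, relaxed molecules of the two sides.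

How far does each barrier stand from the one at the level of the geometry? For the change of basis set, with B3LYP-D3(BJ)/def2-SVP as the reference, B3LYP-D3(BJ)/def2-TZVP//B3LYP-D3(BJ)/def2-SVP gives a barrier, counted from the separated molecules, that is 6.7 kcal/mol higher, in electronic energy in the gas phase. For the second functional, with B3LYP-D3(BJ)/def2-SVP as the reference, M06-2X/def2-TZVP//B3LYP-D3(BJ)/def2-SVP gives a barrier, counted from the separated molecules, that is 3.7 kcal/mol higher, in electronic energy in the gas phase. For the third functional, with B3LYP-D3(BJ)/def2-SVP as the reference, ωB97M-V/def2-TZVP//B3LYP-D3(BJ)/def2-SVP gives a barrier, counted from the separated molecules, that is 4.2 kcal/mol higher, in electronic energy in the gas phase.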